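`[n:2]1[c:7]([C:6](=[O:1])[N:4]2[CH2:3][C@@]3(CNCCC3)C[CH2:5]2)n(-c2ccc(c(c2)Cl)Cl)c2ncccc21`

The moving part is the C6-N4 link in this molecule: `[n:2]1[c:7]([C:6](=[O:1])[N:4]2[CH2:3][C@@]3(CNCCC3)C[CH2:5]2)n(-c2ccc(c(c2)Cl)Cl)c2ncccc21`. What happens here is a rotation about the carbon-nitrogen bond of a tertiary amide. Time to sort out the neighbours. On one side, C6 carries O1 and is bonded to C7, a carbon of an imidazole ring fused to a pyridine. C7 sits between N2 and the ring nitrogen that bears a phenyl group with chlorines on adjacent positions. On the other side, N4 belongs to a pyrrolidine ring, flanked by the methylene carbons C3 and C5. These flanks are different: C3 hangs directly on the spiro carbon shared with a piperidine ring, while C5 reaches that carbon through an unlabelled methylene. The piperidine nitrogen carries a hydrogen and sits far out on the ring system, away from the moving bond.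

Start and end are drawn alike, and the drawing cannot tell them apart. OrbMol v2 (a neural network potential) gave the coordinates and energies. Notes to self, before reading the numbers: Which flank sits beside O1 in each form? What do the torsions read along the way? Does N4 stay in the plane of its three neighbours, or does it fold? How far does C6-N4 stretch at the top? Do the carbonyl and the link to the ring respond? Does the fused ring system sit still?

First, the bookkeeping of the turn. C3 and C5 trade places: C3 is on the side of O1 at the start, C5 at the end. At the start the torsion O1-C6-N4-C5 is about 175°, at the saddle point 60°, at the end about 0°. The dihedral angle O1-C6-N4-C3 reads -57° in the transition structure, against about 0° at the start and about -175° at the end. At the saddle point C3 and C5 straddle the carbonyl plane and lean toward O1.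

Now the atoms around the moving bond. The angle sum at N4 goes from 360° at the start to about 330° at the saddle point and to 360° at the end. C6-N4 stands at 1.42 Å at the saddle, against 1.34 Å at the start and 1.34 Å at the end. C6-O1 runs from 1.22 Å through 1.21 Å in the transition state to 1.22 Å. C6-C7 moves from 1.50 Å through 1.49 Å in the transition structure to 1.50 Å.

Then the ring system on the acyl side. C6-C7 turns as well on the way, and the departure from flat about C6-C7 is about 50° at the start, about 25° in the transition structure and about 45° at the end.

The potential was built to copy ωB97M-V in def2-TZVPD. Energies come last in these notes. The measure is gas-phase electronic energy, from the starting form, unless said otherwise. The passage over the top costs a 20.3 kcal/mol barrier in electronic energy. The path was traced from one starting conformer. Adding thermal corrections gives a free energy barrier of 20.0 kcal/mol at 298 K (low modes after Grimme). Just one of the two paths over the top was computed. Finally, the two ends of the walk: the end lies at 0.9 kcal/mol in electronic energy against the start, which counts as level, and in free energy at 298 K the end lies at 0.7 kcal/mol against the start.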